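Drawn as `N#C[C:8](=[CH2:5])[CH-:2][N+:4]#[C:7]C(F)(F)F>>N#C[C:8]1=[CH:2][N:4]=[C:7](C(F)(F)F)[CH2:5]1`, the reactant carries a cyano group on C8, the atom that also holds the methylene end C5 and C2, while a trifluoromethyl group stands on C7, the carbon bound to the positively charged N4. C2 bears the formal negative charge and lies between C8 and N4. As drawn, from left to right, this step is a 1,5-electrocyclisation of a C-vinyl nitrile ylide. The two chain ends, C5 and C7, are joined in the product: C7-C5 is the new bond, and it closes a five-membered ring of C8, C2, N4, C7 and C5. In the same step C8-C5 drops to a single bond, N4-C7 drops from a triple to a double bond and C2-C8 rises to a double bond. The trifluoromethyl group then stands on a ring carbon bonded to C5, and the cyano group on the ring carbon C8.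

The saddle point of this step and the minima on both sides were optimised at B3LYP-D3(BJ)/def2-SVP in the gas phase; each other level below is a single point on those geometries. How high is the barrier at the geometry's own level, how far does the number differ at each other level, and what energy separates reactant and product? Here the level is B3LYP-D3(BJ)/def2-SVP in the gas phase, energies are told in electronic energy and a barrier is measured from the reactant at its lowest located minimum, save where something else is named.

The first single point differs from the geometry's own level in its basis set alone: in electronic energy in the gas phase, the change from B3LYP-D3(BJ)/def2-SVP to B3LYP-D3(BJ)/6-31G(d)//B3LYP-D3(BJ)/def2-SVP lowers the barrier, counted from the reactant at its lowest located minimum, by 1.3 kcal/mol. The second keeps that basis set and takes another functional: in electronic energy in the gas phase, the change from B3LYP-D3(BJ)/def2-SVP to M06-2X/6-31G(d)//B3LYP-D3(BJ)/def2-SVP moves the barrier, counted from the reactant at its lowest located minimum, by 0.1 kcal/mol: the two values count as about the same. The third returns to the basis set of the geometry's own level, with another functional: in electronic energy in the gas phase, the change from B3LYP-D3(BJ)/def2-SVP to PBE0-D3(BJ)/def2-SVP//B3LYP-D3(BJ)/def2-SVP moves the barrier, counted from the reactant at its lowest located minimum, by 0.4 kcal/mol: the two values count as about the same. The fourth has that basis set too, with a new functional: in electronic energy in the gas phase, the change from B3LYP-D3(BJ)/def2-SVP to ωB97X-D/def2-SVP//B3LYP-D3(BJ)/def2-SVP moves the barrier, counted from the reactant at its lowest located minimum, by 0.4 kcal/mol: the two values count as about the same. The fifth keeps the functional of the fourth and takes another basis set: in electronic energy in the gas phase, the change from B3LYP-D3(BJ)/def2-SVP to ωB97X-D/6-311+G(d,p)//B3LYP-D3(BJ)/def2-SVP moves the barrier, counted from the reactant at its lowest located minimum, by 0.1 kcal/mol: the two values count as about the same.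

Now the barriers themselves, in the same sequence. The starting value is a barrier of 13.2 kcal/mol at B3LYP-D3(BJ)/def2-SVP in the gas phase, in electronic energy, above the reactant at its lowest located minimum. The first single point has a barrier of 11.9 kcal/mol at B3LYP-D3(BJ)/6-31G(d)//B3LYP-D3(BJ)/def2-SVP in the gas phase, in electronic energy, above the reactant at its lowest located minimum. The second comes to a barrier of 13.3 kcal/mol at M06-2X/6-31G(d)//B3LYP-D3(BJ)/def2-SVP in the gas phase, in electronic energy, above the reactant at its lowest located minimum. The third yields a barrier of 12.8 kcal/mol at PBE0-D3(BJ)/def2-SVP//B3LYP-D3(BJ)/def2-SVP in the gas phase, in electronic energy, above the reactant at its lowest located minimum. The fourth stands at a barrier of 13.6 kcal/mol at ωB97X-D/def2-SVP//B3LYP-D3(BJ)/def2-SVP in the gas phase, in electronic energy, above the reactant at its lowest located minimum. The fifth completes the series with a barrier of 13.1 kcal/mol at ωB97X-D/6-311+G(d,p)//B3LYP-D3(BJ)/def2-SVP in the gas phase, in electronic energy, above the reactant at its lowest located minimum.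

What energy separates the open-chain reactant from the ring product? The geometry's own level gives a -46.1 kcal/mol reaction energy at B3LYP-D3(BJ)/def2-SVP in the gas phase, in electronic energy, between the reactant and the product, each at its lowest located minimum. The first single point has a -48.0 kcal/mol reaction energy at B3LYP-D3(BJ)/6-31G(d)//B3LYP-D3(BJ)/def2-SVP in the gas phase, in electronic energy, between the reactant and the product, each at its lowest located minimum. The second comes to a -53.2 kcal/mol reaction energy at M06-2X/6-31G(d)//B3LYP-D3(BJ)/def2-SVP in the gas phase, in electronic energy, between the reactant and the product, each at its lowest located minimum. The third yields a -52.9 kcal/mol reaction energy at PBE0-D3(BJ)/def2-SVP//B3LYP-D3(BJ)/def2-SVP in the gas phase, in electronic energy, between the reactant and the product, each at its lowest located minimum. The fourth stands at a -53.1 kcal/mol reaction energy at ωB97X-D/def2-SVP//B3LYP-D3(BJ)/def2-SVP in the gas phase, in electronic energy, between the reactant and the product, each at its lowest located minimum. The fifth completes the series with a -52.3 kcal/mol reaction energy at ωB97X-D/6-311+G(d,p)//B3LYP-D3(BJ)/def2-SVP in the gas phase, in electronic energy, between the reactant and the product, each at its lowest located minimum.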